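`[BH3-:6][NH3+:3].[CH2:4]=[O:5]>>[BH2:6][NH2:3].[CH3:4][OH:5]`

`[BH3-:6][NH3+:3].CC(C)[CH:4]=[O:5]>>[BH2:6][NH2:3].CC(C)[CH2:4][OH:5]`

The two reactions shown share their class: either one, taken from left to right as drawn, is a transfer of two hydrogens from an amine borane to a carbonyl group.

Both members have the same amine borane on the left-hand side, `[BH3-:6][NH3+:3]`, and the same boron-nitrogen molecule on the right-hand side, `[BH2:6][NH2:3]`. Beside the amine borane, the hydrogen member has the carbonyl compound `[CH2:4]=[O:5]` and the isopropyl member has `CC(C)[CH:4]=[O:5]`; on the right-hand side these stand as the alcohols `[CH3:4][OH:5]` and `CC(C)[CH2:4][OH:5]` respectively. In both reactions the right-hand side has two bonds that the left-hand side has not, H3-O5 and H6-C4, and two bonds of the left-hand side are gone, H3-N3 and B6-H6. C4-O5, a double bond on the left-hand side, is a single bond on the right-hand side. The one group that is changed stands on C4: a hydrogen in the hydrogen member, an isopropyl group in the isopropyl member. On each side of each reaction it is bonded directly to C4, an atom whose bonds change.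

Reaction energies are ranked with their signs, the more negative being the lower, and not ranked at 1.0 kcal/mol or less apart; only the kind of energy changes; level and medium stay B3LYP-D3(BJ)/def2-SVP and the gas phase; the same structures, optimised at B3LYP-D3(BJ)/def2-SVP, are used for both kinds of energy, and the harmonic frequencies come from that level; either member's reaction energy is a difference between the separate, relaxed molecules of the two sides: right-hand side less left-hand side; each free energy is that of ideal gases at 1 atm and 298.15 K.

In electronic energy, -26.6 kcal/mol is computed as the reaction energy of the hydrogen member, -21.4 kcal/mol as that of the isopropyl member; the difference comes to 5.2 kcal/mol, and the lower value belongs to the hydrogen member.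

The hydrogen member's reaction energy in free energy amounts to -25.4 kcal/mol, the isopropyl member's to -19.3 kcal/mol; the difference comes to 6.1 kcal/mol, and the lower value belongs to the hydrogen member.

Subtracting the hydrogen member's reaction energy from the isopropyl member's gives the energy of a formal exchange: the isopropyl member's reaction forwards, the hydrogen member's backwards.

The shifts from electronic energy to free energy are +1.2 kcal/mol (the hydrogen member) and +2.1 kcal/mol (the isopropyl member); the difference between the two changes by 0.9 kcal/mol, from +5.2 kcal/mol to +6.1 kcal/mol.

Within the class (271 counted pairs from 249 reactions), the median sizes are 2.0 kcal/mol for the shift of a reaction energy and 0.4 kcal/mol for the change of a difference; in eight pairs out of ten the change stays at 0.8 kcal/mol or less; a lower member is named in electronic energy in 198 pairs; in free energy that member stays lower in 184, gives way in none, and the call is too close in 14; this pair is part of that count.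

Looking ahead to the next pair of this class, take the difference as it stands in electronic energy and use that value in free energy: eight pairs out of ten stay within 0.8 kcal/mol; in 184 of the 198 ranked pairs the lower member stays the same; one reaction energy alone shifts by 2.0 kcal/mol in the median, at least double the 0.4 kcal/mol of a difference; what is measured is the change of the kind of energy, not the error of the harmonic treatment.

This pair's own difference changes by 0.9 kcal/mol between the two settings, outside the rule's 0.8 kcal/mol; the hydrogen member stays the lower member, in electronic energy and in free energy.

How often such an estimate holds was counted on some computed cases of the class; for further cases it may hold less often.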